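Student: This hydrazine breaks apart into two molecules; how far is its barrier corrected, which way, and what margin do I keep on a further step of its kind?

Tutor: Read the groups off the drawing of `C=[C:2]([N:7](C)[NH2:9])[CH2:3]C>>C[CH3:3].[H]/[N:9]=[N+:7](/C)[C-:2]=C`: C2 carries a methylene end through a double bond, an ethyl group through C3, and N7; N7 carries a methyl group and N9; N9 is an amino end with two hydrogens, H9 among them. In this step, as in every member of its class, a carbon-hydrogen bond forms, a carbon-carbon bond breaks, a hydrogen-nitrogen bond breaks and a nitrogen-nitrogen single bond becomes a double bond; the members are steps that start from one molecule, all from a public data set and recomputed here. Membership goes by the changing bonds and by which of them share an atom, not by what else the molecule bears; the largest member has 10 non-hydrogen atoms.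

The reactant is a hydrazine with its N7 on the alkene carbon C2, and the step takes it to two molecules. H9 is bonded to N9 on the left of the arrow and to C3 on the right: N9-H9 breaks and C3-H9 forms. C3-C2 breaks, which parts the ethyl group from C2. The ethyl group, now with the former H9 on C3, is ethane. N7-N9 rises to a double bond. In the other product, N9 bears one hydrogen, N7 bears a formal positive charge, and C2 now bears a formal negative charge.

In this class one molecule passes through the saddle point; level, geometries and harmonic frequencies: B3LYP-D3(BJ)/def2-SVP, gas phase; both barriers count from the minimum at the reactant end of the path. The energy that vibrations keep at absolute zero, the zero-point energy, differs between starting point and saddle point: that difference is added to the electronic barrier. -5.6 kcal/mol: that is the correction of this step, whose barrier is 85.9 kcal/mol in electronic energy and 80.3 kcal/mol with zero-point energy. In the 51 steps counted for this class the median correction is -5.3 kcal/mol, four in five from -6.0 kcal/mol to -4.7 kcal/mol; this step's correction lies inside that range. To estimate a further step of this class, take 5.3 kcal/mol off its electronic barrier and expect to be within 0.7 kcal/mol, as for at least four in five counted steps. Checked on this step itself: 80.6 kcal/mol from the rule, 80.3 kcal/mol from the calculation, a distance of 0.3 kcal/mol, inside the margin.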